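The bonds to be made and broken in `COC[C:5]#[N+:7][CH-:1][C:4]1=[C:2]([CH3:9])CCC1>>COC/[CH:5]=[N:7]/[CH:1]=[C:4]1/CCC[C:2]1=[CH2:9]` are H9-C5, which forms, and H9-C9, which breaks. The step drawn here, read from left to right, is a [1,6] shift of hydrogen from a methyl group, cis to the dipole on the far carbon of the vinyl group, to the nitrile carbon of a C-vinyl nitrile ylide, giving a 2-azatriene. The reactant holds a five-membered carbon ring. In the dipole, N7 bears the positive formal charge and C1, a carbon with one hydrogen, bears the negative one. C5 has no hydrogen: it carries a methoxymethyl group and stands in a triple bond to N7. C1 is joined to the ring atom C4, and C4 is double-bonded to its ring neighbour C2, which bears the methyl carbon C9. The product carries no formal charges. In it, C5 holds the former H9 beside the methoxymethyl group and stands in a double bond to N7, while C9 is a terminal methylene group with two hydrogens. C9-C2 rises to a double bond. C4-C1 rises to a double bond. C2-C4 drops to a single bond. C2 and C4 are neighbouring ring atoms in the product, each with an exocyclic double bond, C2 to C9 and C4 to C1. The two levels differ in how the energy is computed, not in the structures: the geometries are those of B3LYP-D3(BJ)/def2-SVP; all energies are electronic energies in the gas phase; each reaction energy is taken between the reactant and the product, each at its lowest located minimum. The reaction energy of this step is -18.3 kcal/mol at B3LYP-D3(BJ)/def2-SVP, -22.0 kcal/mol at ωB97M-V/def2-TZVP: a shift of -3.7 kcal/mol. Among the 166 steps counted for this class, shifts run from -5.5 kcal/mol to -2.6 kcal/mol in eight cases of ten, with a median of -4.0 kcal/mol; this step is among those counted and lies inside that span. Given a further step of the class, the estimate of the reaction energy at ωB97M-V/def2-TZVP is the value at B3LYP-D3(BJ)/def2-SVP less 4.0 kcal/mol, with a margin of 1.5 kcal/mol, that span's farthest reach from its median; such a margin covers the move from one level to the other and says nothing of the error left at the second. This step by the rule: -18.3 kcal/mol less 4.0 kcal/mol comes to -22.3 kcal/mol; at ωB97M-V/def2-TZVP the calculation gives -22.0 kcal/mol; the difference, 0.3 kcal/mol, is inside the margin; if the 4.0 kcal/mol is left out, the gap comes to 3.7 kcal/mol.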